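I look at the drawn structures before anything else. `[O-:9][N+:8]#[C:1]C1CC1` holds a chain of three atoms: C1, N8, O9. C1 carries a cyclopropyl group. O9 carries nothing. `[CH2:4]=[C:3](C)C` has a double bond between C3 and C4. C3 carries two methyl groups. C4 carries only two hydrogens.

Each end of the chain can meet either end of the double bond, so I see two paths. On the substituted carbon at oxygen path, C1-C4 forms and O9-C3 forms. Its scheme is `C1CC1[C:1]#[N+:8][O-:9].C[C:3](C)=[CH2:4]>>C[C:3]1(C)[O:9][N:8]=[C:1](C2CC2)[CH2:4]1`, and its product is `C[C:3]1(C)[CH2:4][C:1](C2CC2)=[N:8][O:9]1`. On the substituted carbon at carbon path, C1-C3 forms and O9-C4 forms. Its scheme is `C1CC1[C:1]#[N+:8][O-:9].C[C:3](C)=[CH2:4]>>C[C:3]1(C)[C:1](C2CC2)=[N:8][O:9][CH2:4]1`, and its product is `C[C:3]1(C)[CH2:4][O:9][N:8]=[C:1]1C1CC1`. Two bonds form on each path. In both, C1-N8 drops to a double bond and C3-C4 drops to a single bond. Each product has a five-membered ring. At the transition state, the reacting atoms form a ring of five atoms on both paths.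

I have no energies yet, only a forecast made blind from these structures. The forecaster reasoned that C4 would carry the larger orbital coefficient and would pair with C1. It reasoned that O9 would pair with C3. The forecaster thought that the two methyl groups would stabilise positive character at C3. The forecaster argued that C1 with its cyclopropyl group would reach C4 more readily than C3. The forecaster judged that the small, bare O9 would tolerate C3 better. The forecaster expected that the path with O9 on C3 would have the lower barrier by a clear gap.

Now the energies. Unless something else is named, an energy here is an electronic energy at ωB97M-V/def2-TZVP on geometries from B3LYP-D3(BJ)/def2-SVP in the gas phase, and a barrier is counted from the separated molecules. The blind forecast that the substituted carbon at oxygen path would have the lower barrier holds: the barrier in electronic energy above the separated molecules at ωB97M-V/def2-TZVP//B3LYP-D3(BJ)/def2-SVP in the gas phase on the substituted carbon at carbon path, 17.4 kcal/mol, is higher than that on the substituted carbon at oxygen path, 12.9 kcal/mol. For the size of the gap, the blind forecast of 4.0 kcal/mol for the gap by which the substituted carbon at oxygen path would lie below the other, both barriers taken in electronic energy above the separated molecules at ωB97M-V/def2-TZVP//B3LYP-D3(BJ)/def2-SVP in the gas phase, came out 0.5 kcal/mol too small, which counts as a hit.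

I turn to the saddle points themselves. One convention comes with them: by bond order is meant the Wiberg bond order in the IAO basis, at B3LYP-D3(BJ)/def2-SVP. I start from the substituted carbon at oxygen path and its two new bonds. C1-C4 has covered 28% of the way to its product bond order at the transition state of the substituted carbon at oxygen path, and O9-C3 has covered 20% of the way to its product bond order. Next, the same question for the substituted carbon at carbon path. C1-C3 has covered 30% of the way to its product bond order at the transition state of the substituted carbon at carbon path, and O9-C4 has covered 26% of the way to its product bond order.

I have both saddle points, and I can close the fork. The substituted carbon at oxygen path is favoured over the substituted carbon at carbon path, of the paths computed. In numbers, the barrier in electronic energy above the separated molecules at ωB97M-V/def2-TZVP//B3LYP-D3(BJ)/def2-SVP in the gas phase of the substituted carbon at oxygen path lies 4.5 kcal/mol below that of the substituted carbon at carbon path.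

What tells the two saddle points apart? I take one question at a time. How far have the new bonds come on average? The mean share of their change in bond order that the two forming bonds have made at the transition state of the substituted carbon at carbon path, 28%, and that at the transition state of the substituted carbon at oxygen path, 24%, are about the same. How evenly do the two bonds move? The synchronicity at the transition state of the substituted carbon at oxygen path, 0.82, is smaller than that at the transition state of the substituted carbon at carbon path, 0.93. Where do the saddle points sit along the way? The transition state is early in both paths.

Then the products. In one ring O9 is bonded to C3, and in the other it is bonded to C4. The reaction energy in electronic energy between the separate, relaxed molecules of the two sides at ωB97M-V/def2-TZVP//B3LYP-D3(BJ)/def2-SVP in the gas phase on the substituted carbon at carbon path, -47.3 kcal/mol, is higher than that on the substituted carbon at oxygen path, -51.8 kcal/mol.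

One last look at the pair of barriers. The barrier in electronic energy above the separated molecules at B3LYP-D3(BJ)/def2-SVP in the gas phase on the substituted carbon at carbon path, 12.9 kcal/mol, is higher than that on the substituted carbon at oxygen path, 8.5 kcal/mol.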